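Two bonds have to be made and one has to break in `CC(C)(c1ccoc1)[C:9]#[CH:7].C[S:2][OH:4]>>CC(C)(c1ccoc1)/[CH:9]=[CH:7]/[S@@:2](C)=[O:4]`: C9-H4 and C7-S2 form, and O4-H4 breaks. C7 is the terminal carbon of the alkyne and carries a hydrogen of its own. C9 carries the carbon that bears two methyl groups and the furan ring. S2 carries a methyl group and O4, and O4 carries H4. H4 moves from O4 to C9, and S2 attaches to C7 at the other end of the alkyne.

As drawn, from left to right, this step is a syn addition of a sulfenic acid to an alkyne over five centres, giving the vinyl sulfoxide.

How high is the barrier of this one saddle point? Several numbers can answer that, all of them correct. Which kind of energy is quoted, and from which starting point is it counted? The level is ωB97M-V/def2-TZVP//B3LYP-D3(BJ)/def2-SVP in the gas phase and the energies are given in electronic energy, unless something else is named; a barrier is counted from the separated molecules. On that convention the calculation gives a barrier in electronic energy above the separated molecules at ωB97M-V/def2-TZVP//B3LYP-D3(BJ)/def2-SVP in the gas phase that comes to 14.5 kcal/mol.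

What becomes of this number when the vibrations of the molecules enter? Zero-point energy is the first term to consider, and with it the step has a barrier in electronic energy with zero-point energy above the separated molecules at ωB97M-V/def2-TZVP//B3LYP-D3(BJ)/def2-SVP in the gas phase that comes to 13.2 kcal/mol. Enthalpy is the next kind of energy, and here the step has a barrier in enthalpy above the separated molecules at ωB97M-V/def2-TZVP//B3LYP-D3(BJ)/def2-SVP in the gas phase that comes to 12.6 kcal/mol.

And in free energy? With every mode treated as harmonic, the step carries a barrier in free energy (harmonic, 1 atm) above the separated molecules at ωB97M-V/def2-TZVP//B3LYP-D3(BJ)/def2-SVP in the gas phase that comes to 25.6 kcal/mol.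

Does the treatment of the low modes matter? Handled after Grimme, they leave the step with a barrier in free energy (low modes after Grimme, 1 atm) above the separated molecules at ωB97M-V/def2-TZVP//B3LYP-D3(BJ)/def2-SVP in the gas phase that comes to 26.4 kcal/mol.

Which standard state belongs to these free energies? For dissolved species, the standard state is the reference concentration at which the free energy of each molecule is quoted, in place of a reference pressure. On that footing the step carries a barrier in free energy (low modes after Grimme, 1 M) above the separated molecules at ωB97M-V/def2-TZVP//B3LYP-D3(BJ)/def2-SVP in the gas phase that comes to 24.5 kcal/mol. The harmonic counterpart is a barrier in free energy (harmonic, 1 M) above the separated molecules at ωB97M-V/def2-TZVP//B3LYP-D3(BJ)/def2-SVP in the gas phase that comes to 23.7 kcal/mol.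

From where else can the count begin? Every barrier so far started from the separated molecules. The other count gives the step a barrier in electronic energy above the complex of the two partners at ωB97M-V/def2-TZVP//B3LYP-D3(BJ)/def2-SVP in the gas phase that comes to 22.3 kcal/mol. With zero-point energy, the same saddle point has a barrier in electronic energy with zero-point energy above the complex of the two partners at ωB97M-V/def2-TZVP//B3LYP-D3(BJ)/def2-SVP in the gas phase that comes to 19.7 kcal/mol. In enthalpy, the saddle point has a barrier in enthalpy above the complex of the two partners at ωB97M-V/def2-TZVP//B3LYP-D3(BJ)/def2-SVP in the gas phase that comes to 18.8 kcal/mol. In free energy, it has a barrier in free energy (low modes after Grimme, 1 M) above the complex of the two partners at ωB97M-V/def2-TZVP//B3LYP-D3(BJ)/def2-SVP in the gas phase that comes to 20.8 kcal/mol.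

How far apart do the two zeros lie? Counted from the complex of the two partners the barrier in electronic energy at B3LYP-D3(BJ)/def2-SVP in the gas phase is 11.6 kcal/mol higher than counted from the separated molecules. One caution: in a basis of this size each partner borrows the other's basis functions once the two are close, which lowers the complex and the transition state by a few kcal/mol against the separated molecules (basis-set superposition).

Where does the step lead? Past the saddle point, the path ends in the vinyl sulfoxide `C[S@@:2](=[O:4])/[CH:7]=[CH:9]/C(C)(C)c1ccoc1`, with C9-H4 and C7-S2 as new bonds. The step has a reaction energy of -23.6 kcal/mol in electronic energy between the minima at the two ends of the path at ωB97M-V/def2-TZVP//B3LYP-D3(BJ)/def2-SVP in the gas phase. The path shows a reaction energy of -14.9 kcal/mol in electronic energy between the minima at the two ends of the path at B3LYP-D3(BJ)/def2-SVP in the gas phase.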